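How close does a forecast made from the drawing alone come to the calculated transition state of this step?

Let us begin with what the forecaster had in front of it. It could see the structures, the bonds that change, the level and the medium. It could not see a single number from the calculation, so every expectation had to come from the drawing. This is the step it was given: `CN(C)[C@H]1[C@H](C#N)[C@@H:6]2[CH:4]=[CH:8][C@H:2]1[C:7](=O)[O:3]2>>O=[C:7]=[O:3].CN(C)[C@H]1[C@H](C#N)[CH:6]=[CH:4][CH:8]=[CH:2]1`

The step drawn here, read from left to right, is a retro-Diels-Alder loss of carbon dioxide from the bicyclic adduct of a 2-pyrone and an alkene.

Take a moment to read the drawing with me. The reactant is built on a six-membered carbon ring. Within that ring, C2 and C6 are the bridgeheads, and C4 and C8 share the double bond between them. A bridge made of C7 and O3 spans C2 and C6, and C7 also carries a carbonyl oxygen. The dimethylamino group stands on the ring carbon beside C2, and the cyano group stands on the ring carbon beside C6. Two bonds break, C2-C7 and C6-O3, and the bridge leaves as carbon dioxide. In the drawn products, C2-C8 and C4-C6 rise to double bonds, C8-C4 drops to a single bond, and O3-C7 rises to a double bond.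

Now follow the forecaster's thinking. The forecaster reasoned that groups placed beside the bridgeheads would perturb the barrier only mildly. The forecaster judged that neither group would conjugate with the developing diene. It expected a barrier close to that of the same bridged compound without the two groups.

The two bridge bonds came next. The forecaster assumed that C2-C7 would be the weaker partner and would begin to stretch first. The forecaster reasoned that C6-O3 would lag behind. It expected C2-C7 to be the more stretched of the two at the saddle point.

One question remained, the position of that saddle point along the path. The forecaster thought that a strongly stabilised product would put it roughly midway. It expected both bonds to be clearly stretched and neither to be broken, and it concluded that the transition state would be central.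

Now we can open the calculation, and the height of the step comes first. One convention applies from here on: the level is B3LYP-D3(BJ)/def2-TZVP//B3LYP-D3(BJ)/def2-SVP in the gas phase, the energies are given in electronic energy and a barrier is counted from the minimum at the reactant end of the path, unless something else is named. Level after level on the same structures (the saddle point and the minima on both sides, from B3LYP-D3(BJ)/def2-SVP), the barrier in electronic energy above the minimum at the reactant end of the path in the gas phase reads 33.8 kcal/mol at B3LYP-D3(BJ)/def2-SVP, 33.1 kcal/mol at B3LYP-D3(BJ)/6-31G(d), 39.2 kcal/mol at PBE0-D3(BJ)/def2-SVP, 41.3 kcal/mol at ωB97X-D/def2-SVP and 31.5 kcal/mol at B3LYP-D3(BJ)/def2-TZVP. The blind forecast of 32.0 kcal/mol for the barrier in electronic energy above the minimum at the reactant end of the path at B3LYP-D3(BJ)/def2-TZVP//B3LYP-D3(BJ)/def2-SVP in the gas phase lies 0.5 kcal/mol over the calculated value and counts as a hit. The step as a whole comes with a reaction energy of -10.9 kcal/mol at B3LYP-D3(BJ)/def2-TZVP//B3LYP-D3(BJ)/def2-SVP in the gas phase, in electronic energy, between the minima at the two ends of the path.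

What about the geometry? The carbon-carbon bond of the bridge shows a C2-C7 distance of 1.53 Å at the reactant end of the path and a C2-C7 distance of 1.80 Å at the transition state. The forecast of 2.25 Å for C2-C7 is 0.45 Å longer than the calculated value. The carbon-oxygen bond of the bridge sets a C6-O3 distance of 1.44 Å at the reactant end of the path beside a C6-O3 distance of 2.17 Å at the transition state. The forecast of 2.10 Å for C6-O3 is 0.07 Å shorter than the calculated value and counts as a hit.

Distances are one measure, and electrons offer another. By bond order is meant the Wiberg bond order in the IAO basis, by charge the IAO charge, at B3LYP-D3(BJ)/def2-SVP. The optimised saddle point has C2-C7 with a bond order of 0.58 at the transition state and C6-O3 with a bond order of 0.27. Around the ring stand C2-C8 with a bond order of 1.28, C4-C6 with a bond order of 1.45 and C8-C4 with a bond order of 1.44. The departing fragment has O3-C7 with a bond order of 1.52. The bridge oxygen carries a charge of -0.33 e on O3 at the reactant end of the path and a charge of -0.43 e on O3 at the transition state.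

How far has each breaking bond come on its own way? C2-C7 stands at 38% of its change in bond order, and C6-O3 stands at 70% of its change in bond order. The two breaking bonds have made 54% of their change in bond order on average. The saddle point has a synchronicity of 0.71 at the transition state. Along the path C6-O3 changes before C2-C7. The blind forecast that C2-C7 would stretch first and be the more stretched bond at the saddle point does not hold. Along the path the bonds change in one stage. The blind forecast that the transition state would be central holds: the saddle point is central. On the same geometries the more reliable ωB97M-V/def2-TZVP gives this step a barrier of 41.0 kcal/mol and a reaction energy of -3.4 kcal/mol.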